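`c12ccc(cc1cccn2)C(=O)N(c1[c:8]cccc1N)C[CH:4]=[CH2:6]`

As drawn, the radical centre C8 is a carbon of a benzene ring, and it stands next to the ring carbon that bears the amide nitrogen. The following ring carbon carries the amino group. The amide nitrogen holds two further groups. One is a carbonyl group joined to a quinoline unit. The other is the allyl group, whose methylene joins that nitrogen to C4, and C4 is double-bonded to the terminal carbon C6. The reaction reads `c12ccc(cc1cccn2)C(=O)N(c1[c:8]cccc1N)C[CH:4]=[CH2:6]>>c1cc2c(cccn2)cc1C(=O)N1C[C@H:4]([c:8]2cccc(c21)N)[CH2:6]`. As drawn, the step is a five-membered ring closure by an aryl radical onto an allyl group.

One bond forms, C4-C8, and C6-C4 becomes a single bond. In the product, C4 is a ring carbon bearing one hydrogen, and C6 is an exocyclic methylene carrying the unpaired electron. Two matters remain open from the drawings. How close are C4 and C8 in the transition state, and how far has the alkene unit changed there? How large is the barrier, and where does the step finish?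

The alkene unit in the reactant shows a C6-C4 separation of 1.33 Å at the reactant end of the path. The computed saddle point shows C4-C8 measuring 2.35 Å at the transition state, beside C6-C4 measuring 1.34 Å in the transition structure. The closed ring in the product has a C4-C8 separation of 1.52 Å at the path's product end, beside C6-C4 of length 1.48 Å in the path's last minimum.

Now the energies. Throughout, energies are gas-phase free energy (1 atm, 298 K, Grimme's treatment of low modes), measured from the minimum on the reactant side. Behind the energies and structures stands OrbMol v2, which is a neural network potential. For this ring closure, the calculation arrives at a barrier that comes to 1.9 kcal/mol. The step as a whole comes with a reaction energy of -36.2 kcal/mol from one end of the path to the other. The path was followed from a single starting conformer. The potential imitates ωB97M-V with def2-TZVPD.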